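Look at the bonds before anything else. In `O=[C:4]1[CH2:5][CH2:9][N:3]1c1ccccc1F` two ring bonds have to go: C5-C4 breaks, and C9-N3 breaks. What is left behind? C5-C9 rises to a double bond, and N3-C4 rises to a double bond. You can read the whole event as `O=[C:4]1[CH2:5][CH2:9][N:3]1c1ccccc1F>>O=[C:4]=[N:3]c1ccccc1F.[CH2:5]=[CH2:9]`.

Now count the ring in the drawn reactant. It has four atoms: the nitrogen, the carbonyl carbon and two methylene carbons. The nitrogen also carries the fluorophenyl group, and that group comes through untouched. Cut the ring along two opposite bonds and you hold two molecules, `O=C=Nc1ccccc1F` and `C=C`.

So what do you want to know about such a step? How high is the saddle point above the reactant? What does it cost to get from one side of the equation to the other? And how far does each number depend on the level that is asked? To speak about energies at all you need a convention, and here it is: energies are given in electronic energy at B3LYP-D3(BJ)/def2-SVP in the gas phase, unless something else is named, and a barrier is counted from the reactant at its lowest located minimum.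

The saddle point and the minima on both sides were optimised at that level, and every other level you will meet is a single point on those structures. Start with the geometry's own level. For the ring cleavage the calculation finds a barrier in electronic energy above the reactant at its lowest located minimum at B3LYP-D3(BJ)/def2-SVP in the gas phase that comes to 58.0 kcal/mol. For the two sides of the equation it yields a reaction energy in electronic energy between the separate, relaxed molecules of the two sides at B3LYP-D3(BJ)/def2-SVP in the gas phase that comes to 19.6 kcal/mol.

Now go through the other levels, one name at a time. What does the next one say? You get a barrier in electronic energy above the reactant at its lowest located minimum at M06-2X/6-31G(d)//B3LYP-D3(BJ)/def2-SVP in the gas phase that comes to 63.0 kcal/mol. Set against the starting point, in electronic energy in the gas phase, the change from B3LYP-D3(BJ)/def2-SVP to M06-2X/6-31G(d)//B3LYP-D3(BJ)/def2-SVP raises the barrier, counted from the reactant at its lowest located minimum, by 5.0 kcal/mol. The reaction energy comes along as a reaction energy in electronic energy between the separate, relaxed molecules of the two sides at M06-2X/6-31G(d)//B3LYP-D3(BJ)/def2-SVP in the gas phase that comes to 23.7 kcal/mol.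

Take the next name. The same cleavage now has a barrier in electronic energy above the reactant at its lowest located minimum at PBE0-D3(BJ)/def2-SVP//B3LYP-D3(BJ)/def2-SVP in the gas phase that comes to 64.7 kcal/mol. As for the shift, in electronic energy in the gas phase, the change from B3LYP-D3(BJ)/def2-SVP to PBE0-D3(BJ)/def2-SVP//B3LYP-D3(BJ)/def2-SVP raises the barrier, counted from the reactant at its lowest located minimum, by 6.7 kcal/mol. Beside it stands a reaction energy in electronic energy between the separate, relaxed molecules of the two sides at PBE0-D3(BJ)/def2-SVP//B3LYP-D3(BJ)/def2-SVP in the gas phase that comes to 28.4 kcal/mol.

Two levels remain, and they share a name up to the basis set. Begin with the one whose basis set you have already seen. Computed there is a barrier in electronic energy above the reactant at its lowest located minimum at ωB97X-D/def2-SVP//B3LYP-D3(BJ)/def2-SVP in the gas phase that comes to 66.7 kcal/mol. Against the geometry's own level, in electronic energy in the gas phase, the change from B3LYP-D3(BJ)/def2-SVP to ωB97X-D/def2-SVP//B3LYP-D3(BJ)/def2-SVP raises the barrier, counted from the reactant at its lowest located minimum, by 8.7 kcal/mol. For the two sides you find a reaction energy in electronic energy between the separate, relaxed molecules of the two sides at ωB97X-D/def2-SVP//B3LYP-D3(BJ)/def2-SVP in the gas phase that comes to 25.5 kcal/mol.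

And with the other basis set? The cleavage is given a barrier in electronic energy above the reactant at its lowest located minimum at ωB97X-D/def2-TZVP//B3LYP-D3(BJ)/def2-SVP in the gas phase that comes to 61.1 kcal/mol. Here, in electronic energy in the gas phase, the change from B3LYP-D3(BJ)/def2-SVP to ωB97X-D/def2-TZVP//B3LYP-D3(BJ)/def2-SVP raises the barrier, counted from the reactant at its lowest located minimum, by 3.1 kcal/mol. The last entry for your notes is a reaction energy in electronic energy between the separate, relaxed molecules of the two sides at ωB97X-D/def2-TZVP//B3LYP-D3(BJ)/def2-SVP in the gas phase that comes to 19.0 kcal/mol.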